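Which bonds have to be made and broken in `C[C:3](=[O:5])[N-:4][N+:9]#[C:6]c1cccc(F)c1>>C[c:3]1[o:5][c:6](-c2cccc(F)c2)[n:9][n:4]1`, and what does the calculation give for the barrier of this step?

The step drawn here, read from left to right, is a ring closure of an N-acyl nitrile imine to a 1,3,4-oxadiazole.

C6-O5 is the one bond to be made, from the oxygen of the carbonyl group to the carbon at the end of the triple bond, and none has to be broken. In the reactant, C3 carries the methyl group, a double bond to O5 and a single bond to N4. N4 bears the formal negative charge and is bonded to N9, which bears the formal positive charge and a triple bond to C6. C6 carries the fluorophenyl group, with its fluorine meta to the attachment carbon. In the product, C3-O5 drops to a single bond, N4-C3 rises to a double bond, and C6-N9 is a double bond in place of the triple one. The product is neutral, with both formal charges gone, and has a five-membered ring of O5, C6, N9, N4 and C3.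

The structures are the gas-phase ones throughout, and a solvent model is laid on them in single-point calculations; as its zero a barrier has the reactant at its lowest located minimum; the level is B3LYP-D3(BJ)/def2-SVP throughout, and the kind of energy is electronic. For this step a barrier of 6.0 kcal/mol in the gas phase stands beside one of 6.7 kcal/mol in a conductor-like polarizable continuum model of toluene; the shift with the change of medium is +0.7 kcal/mol. Taking the 134 counted steps of the class together, the barrier shifts by a median of +0.8 kcal/mol, in eight of ten steps by +0.3 kcal/mol to +1.0 kcal/mol; this step belongs to those counted and lies within that span. Should a further step of the class come up, add 0.8 kcal/mol to its barrier in the gas phase to estimate the one in the conductor-like model of toluene, plus or minus 0.5 kcal/mol (so far does the span reach from its median); the margin is as wide as the shift scatters in the class and says nothing of a model's accuracy; more than half of the median shift is margin here (0.5 kcal/mol of 0.8 kcal/mol): the direction carries to a further step, the size much less so. Taking this step as the case, 6.0 kcal/mol plus 0.8 kcal/mol is 6.8 kcal/mol, and the calculation in the conductor-like model of toluene has 6.7 kcal/mol, so that 0.1 kcal/mol lies between the two, inside the margin; with nothing added the gap would be 0.7 kcal/mol.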